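How high is the barrier of this step, and where do the moving hydrogens sit at the transition state?

Let us begin with what the forecaster could see. It had the drawn structures and the list of changing bonds, and it saw no number from any calculation. Here is the step as it saw it: `C1[NH+:5]([C@](OCC(F)(F)F)([O-:3])[C@H](n2cnc(c2)C(=O)Nc2ccccc2)CCCC)CCC1.[c:9]1([nH:2]cccc1)=[O:7]>>c1c(C(=O)Nc2ccccc2)ncn1[C@H](CCCC)[C@@](OCC(F)(F)F)([OH:3])[N:5]1CCCC1.c1[n:2][c:9]([OH:7])ccc1`. In the substrate, one carbon bears O3, with a formal negative charge, and N5, a ring nitrogen with a formal positive charge that carries H5. The pyridone holds H2 on N2 and O7 on C9. Two bonds form, O3-H2 and H5-O7, and two break, N5-H5 and N2-H2. In the products, O3 carries the former H2, O7 carries the former H5, and N5 has lost its formal charge.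

What happens here is a proton relay through 2-pyridone which converts a zwitterionic tetrahedral adduct into the neutral form.

Now the forecaster's reasoning. The forecaster reasoned that separated charges on atoms bonded to the same carbon would be strongly disfavoured in the gas phase. It concluded that neutralisation should be strongly downhill and the barrier small. It judged the pyridone well suited to bridging the two sites. It thought the main cost would lie in the partial loss of the pyridone's amide-type stabilisation.

For the geometry, the forecaster argued that the alkoxide would be the strongest base present, so H2 should run ahead toward O3. It reasoned that the growing negative charge on O7 should then pull H5 from N5. The forecaster assumed an exothermic step, and it judged that the transition state should be early for this second proton. It pictured H5 as belonging to N5 on a stretched bond, with O7 approaching closely.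

Now for what the calculation says.

OrbMol v2 (a neural network potential) provided the structures and energies.

Barriers start from the starting minimum, in gas-phase free energy (low modes after Grimme, 1 atm and 298 K); at the start of the path the molecules form a single complex.

The climb over the saddle point comes out as a barrier of 2.8 kcal/mol. The blind forecast of 3.0 kcal/mol for the barrier came out 0.2 kcal/mol too high. The barrier counts from one conformer and arrangement of the partners, and a lower one is not ruled out.

Turn now to the hydrogens. The two bonds that break measure N5-H5 at 1.05 Å at the path's start and N2-H2 at 1.04 Å at the start of the path. The two bonds that form measure O3-H2 at 1.00 Å at the path's end and H5-O7 at 0.99 Å at the path's end.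

Wiberg bond orders come from GFN2-xTB.

Around H2, the calculation places N2-H2 at 1.14 Å at the transition state and O3-H2 at 1.39 Å at the saddle. The bond orders around this hydrogen are N2-H2 with a bond order of 0.62 and O3-H2 with a bond order of 0.26. In the pyridone, the carbon-oxygen bond appears as O7-C9 with a bond order of 1.27. Around H5, the bond orders come to H5-O7 with a bond order of 0.59 and N5-H5 with a bond order of 0.27. The guess that H2 would run ahead did not hold, since H5 is further along at the saddle.

That leaves the lengths around H5. On the oxygen side, the optimised structure has H5-O7 measuring 1.10 Å at the saddle. The guess of 1.40 Å for H5-O7 ended up 0.30 Å too long. On the nitrogen side stands N5-H5 at 1.43 Å in the transition structure. The forecast of 1.17 Å for N5-H5 came out 0.26 Å too short. The potential imitates ωB97M-V with def2-TZVPD. The energy of the saddle point was lowered by three tenths of a kcal/mol, a correction fitted to DFT on related steps.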